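In the diazo compound `COC(=O)[C:4](C)=[N+:5]=[N-:3]`, C4 carries a methyl group and an ester group. C4 is bonded to N5, and N5 is bonded to the end atom N3. In the alkyne `C[C:8]#[C:6]c1ccoc1`, the triple bond joins C8 and C6. C8 bears a methyl group and C6 bears a furyl ring.

Which alkyne carbon goes to which end of the diazo group? The structures allow two answers. Path 1 joins C4 to C8 and N3 to C6: `COC(=O)[C:4](C)=[N+:5]=[N-:3].C[C:8]#[C:6]c1ccoc1>>COC(=O)[C@@:4]1(C)[N:5]=[N:3][C:6](c2ccoc2)=[C:8]1C`. Path 2 joins C4 to C6 and N3 to C8: `COC(=O)[C:4](C)=[N+:5]=[N-:3].C[C:8]#[C:6]c1ccoc1>>COC(=O)[C@@:4]1(C)[N:5]=[N:3][C:8](C)=[C:6]1c1ccoc1`. Each path forms two bonds, C4-C8 and N3-C6 on path 1, C4-C6 and N3-C8 on path 2. Each closes a five-membered ring of C4, N5, N3 and the two alkyne carbons, and on either path C4-N5 drops to a single bond and C6-C8 drops to a double bond.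

What would the structures alone lead one to expect? The forecaster reasoned that the furyl ring would push electron density toward the alkyne carbon remote from it. It reasoned that C8 should therefore be the natural partner for C4, and that C6 should suit N3, which probably has the polarity backwards, since C4 is the nucleophilic end of the diazo group. The forecaster argued that C4 would have to approach the furyl ring directly on path 2. It mistakenly thought that the ring would stay conjugated with a new nitrogen-carbon double bond on path 1, where N3-C6 is in fact single and the new double bond is C6-C8. The forecaster expected that path 1 would have the lower barrier.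

Energies are given in electronic energy at ωB97M-V/def2-TZVP//B3LYP-D3(BJ)/def2-SVP in the gas phase and a barrier is counted from the separated molecules, unless something else is named. On the barriers of the two paths: the blind forecast that path 1 would have the lower barrier does not hold: the barrier in electronic energy above the separated molecules at ωB97M-V/def2-TZVP//B3LYP-D3(BJ)/def2-SVP in the gas phase on path 2, 19.6 kcal/mol, and that on path 1, 19.6 kcal/mol, are about the same.

How far have the bonds come at the two saddle points? In both transition states the ester carbonyl group is s-trans to the reacting C4-N5 double bond, and in each the reacting atoms form a ring of five atoms. The charges are IAO charges and the bond orders are of Wiberg's kind, in the IAO basis, at B3LYP-D3(BJ)/def2-SVP. The transition state is early in both paths. The new bonds of the first fork come next: C4-C8 stands at 28% of its change in bond order at the transition state of path 1, and N3-C6 stands at 27% of its change in bond order. Turning to the other fork, C4-C6 stands at 26% of its change in bond order at the transition state of path 2, and N3-C8 stands at 30% of its change in bond order. Set against each other, N3-C8 and C4-C6 are about equally far along at the transition state of path 2.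

Where does that leave the fork? The barrier in electronic energy above the separated molecules at ωB97M-V/def2-TZVP//B3LYP-D3(BJ)/def2-SVP in the gas phase of path 1 and that of path 2 lie 0.0 kcal/mol apart, which counts as about the same. Path 2 and path 1 lie too close to name a winner.

What do the atomic charges add? At the diazo end, the two paths are about the same in the charge on C4 and the charge on N3, all at the transition state. The alkyne carbons are the atoms left to read, and they carry a charge of -0.06 e on C8 at the transition state of path 1 and a charge of -0.08 e on C6. The other fork shows a charge of -0.09 e on C6 at the transition state of path 2 and a charge of -0.03 e on C8.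

Path 1 ends in `COC(=O)[C@@]1(C)N=NC(c2ccoc2)=C1C` and path 2 in `COC(=O)[C@@]1(C)N=NC(C)=C1c1ccoc1`. For these two rings, the reaction energy in electronic energy between the separate, relaxed molecules of the two sides at ωB97M-V/def2-TZVP//B3LYP-D3(BJ)/def2-SVP in the gas phase on path 2, -50.9 kcal/mol, is lower than that on path 1, -49.3 kcal/mol. A second pair of barriers stands beside the first: the barrier in electronic energy above the separated molecules at B3LYP-D3(BJ)/def2-SVP in the gas phase on path 2, 15.4 kcal/mol, and that on path 1, 15.5 kcal/mol, are about the same.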